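In `CC(C)[N-:5]/[N+:4](C)=[N:9]/C.CC(=O)[C:3]#[CH:2]>>CC(=O)[C:3]1=[CH:2][N:9](C)[N:4](C)[N:5]1C(C)C` the bonds to be made are N9-C2 and N5-C3, and no bond breaks outright. As drawn, from left to right, this step is a 1,3-dipolar cycloaddition of an azimine to an alkyne. The azimine `CC(C)[N-:5]/[N+:4](C)=[N:9]/C` is an open chain of three nitrogen atoms with N4 at its centre. N4 carries a methyl group and the formal positive charge. N5, at one end of the chain, carries an isopropyl group and the formal negative charge. N9, at the other end, carries a methyl group and is joined to N4 by a double bond as drawn. The alkyne `CC(=O)[C:3]#[CH:2]` has four carbon atoms. C3 bears an acetyl group, whose carbonyl carbon is attached directly to the triple bond, and C2 bears a hydrogen atom, which makes this a terminal alkyne. The reaction as drawn pairs the ends of the two molecules in one particular way: N9, the nitrogen with the methyl group, joins C2, the carbon with the hydrogen atom, and N5, the nitrogen with the isopropyl group, joins C3, the carbon with the acetyl group. The double bond N9-N4 drops to a single bond. C2-C3, a triple bond in the alkyne, is a double bond in the product. The product `CC(=O)[C:3]1=[CH:2][N:9](C)[N:4](C)[N:5]1C(C)C` holds a new five-membered ring made of C3, C2, N9, N4 and N5, closed by the two new bonds. Its three nitrogen atoms carry no formal charge, and the isopropyl group on N5 and the acetyl group on C3 now stand on adjacent ring atoms. Barriers from the separated molecules, in electronic energy, in the gas phase, on geometries optimised at B3LYP-D3(BJ)/def2-SVP. This step's barrier is 9.7 kcal/mol at M06-2X/def2-TZVP and 9.8 kcal/mol at ωB97M-V/def2-TZVP: it moves by +0.1 kcal/mol. Its class, 255 steps computed alike, has a median of -0.9 kcal/mol for that change, with eight of ten from -1.7 kcal/mol to -0.2 kcal/mol: this step lies over the upper end of that span. A next step of this class computed alike: its barrier at M06-2X/def2-TZVP plus the class's median, give or take 0.8 kcal/mol, is what to expect at ωB97M-V/def2-TZVP: it held in eight of ten or more of these steps. For this step the sum did not come within the allowance: 8.8 kcal/mol, 1.0 kcal/mol from its barrier at ωB97M-V/def2-TZVP.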